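The bonds to be made and broken stand in the labelled drawing `CO/[C:8](=[N:6]\C)[N-:5][N+:2]#[C:4]c1ccc(C#N)cc1>>CO[c:8]1[n:6](C)[c:4](-c2ccc(C#N)cc2)[n:2][n:5]1`: C4-N6 is to be made, and no bond is to be broken. As drawn, from left to right, this step is a ring closure of an N-imidoyl nitrile imine to a 4H-1,2,4-triazole. The reactant is a neutral open chain of five heavy atoms, and these are the atoms of the later ring. At one end, C4 is triply bonded to N2; N2 is singly bonded to N5, N5 is singly bonded to C8, and C8 is doubly bonded to N6 at the other end. N2 carries a formal positive charge and N5 a formal negative charge. C4 bears a phenyl ring with a cyano group in the para position, C8 bears a methoxy group through its oxygen, and N6 bears a methyl group. N2 and N5 carry no substituent. The product is a neutral five-membered triazole ring with three nitrogen atoms and two carbon atoms, and it is drawn with no formal charges. The new bond C4-N6 closes this ring and joins the two ends of the chain. With the ring written in localised bonds, N5-C8 rises to a double bond. In the same drawing, C8-N6 drops to a single bond, and C4-N2 drops from a triple to a double bond. N6 then has three single bonds: to C4, to C8 and to its methyl group. Both levels are run on one set of geometries, from B3LYP-D3(BJ)/def2-SVP; a reaction energy is the difference between the reactant and the product, each at its lowest located minimum; all energies are electronic energies in the gas phase. From M06-2X/def2-TZVP to ωB97M-V/def2-TZVP this step's reaction energy goes from -55.8 kcal/mol to -59.6 kcal/mol, a shift of -3.8 kcal/mol. For this class (65 counted steps), the shift has its median at -3.8 kcal/mol; -4.2 kcal/mol to -3.1 kcal/mol holds eight of ten; among those counted, this step lies inside that span. For a further step of this class, its reaction energy at M06-2X/def2-TZVP less 3.8 kcal/mol stands for the one at ωB97M-V/def2-TZVP, allowing 0.7 kcal/mol, that span's farthest reach from its median; that margin is on the change of level alone. Worked on this step, -55.8 kcal/mol less 3.8 kcal/mol makes -59.6 kcal/mol: the value at ωB97M-V/def2-TZVP, to the tenth; taken over unchanged, the value at M06-2X/def2-TZVP would lie 3.8 kcal/mol from the one at ωB97M-V/def2-TZVP.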